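Take nothing on trust and begin with what is drawn: the first reaction is `N/C=C(\O)N[CH:11]=[O:3].[H][H]>>N/C=C(\O)N[CH2:11][OH:3]`, and the second reaction is `[C-:7]#[O+:6].[H]/N=[C:1](\C=C)[NH:9]O>>[H]/N=[C:1](\C=C)[C:7](=[O:6])[NH:9]O`.

Turn to the first reaction and check it atom by atom. Going in are molecular hydrogen, its atoms named Ha and Hb, and an open chain that carries several groups. At one end of the chain an amino group sits on a carbon of a carbon-carbon double bond. The other carbon of that double bond bears a hydroxyl group and a nitrogen, and the nitrogen bears a formyl group, whose carbon is C11 and whose oxygen is O3. The amino group, the double bond and the hydroxyl group are drawn the same on the product side, so a careful reader can leave them aside and watch four atoms. Now the bonds, one at a time. C11-Hb forms. O3-Ha forms. Ha-Hb breaks. C11-O3 drops to a single bond. Each of these claims can be tested on the product. C11 bears two hydrogens there, its own and Hb, and O3 has become a hydroxyl oxygen carrying Ha. What stands on the nitrogen at the end is a hydroxymethyl group, and the formyl group is gone. In the optimised transition state the reacting atoms form a ring of four atoms, and the labels supply exactly four: C11, O3, Ha and Hb.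

All barriers here stand at ωB97M-V/def2-TZVP on geometries from B3LYP-D3(BJ)/def2-SVP in the gas phase; each barrier is counted from the separated molecules. Zero-point and thermal terms come from a frequency calculation at B3LYP-D3(BJ)/def2-SVP, at 298.15 K. The barrier of the first reaction, kind by kind, in kcal/mol: 70.6 (electronic energy), 71.4 (with zero-point energy), 70.1 (enthalpy), 77.9 (free energy, harmonic, 1 atm), 76.0 (free energy, low modes after Grimme, 1 M).

The second reaction gets the same suspicion. Going in are carbon monoxide, with the formal negative charge on C7 and the formal positive charge on O6, and a molecule built around C1. That carbon bears three groups: a doubly bonded nitrogen with its hydrogen, a vinyl group, and N9, which carries a hydrogen and a hydroxyl group. Again the bonds, one at a time. C7-C1 forms. N9-C7 forms. N9-C1 breaks. C7-O6, drawn as a triple bond on the left, is drawn as a double bond on the right. The product allows the same test. C7 now stands between C1 and N9, with O6 doubly bonded to it, and the formal charges are gone. The vinyl group and the doubly bonded nitrogen remain on C1, and the hydroxyl group and the hydrogen remain on N9. What is new at the end is a carbonyl group in the chain, at the place where C1 and N9 were directly joined. In the optimised transition state three of the four named atoms form a ring, and a bond that changes lies outside it.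

From electronic energy to free energy, the second reaction's barrier in kcal/mol reads 69.3 (electronic energy), 68.8 (zero-point energy added), 67.9 (enthalpy), 79.0 (free energy, harmonic, 1 atm), 77.2 (free energy, low modes after Grimme, 1 M). Moving the standard state from 1 atm to 1 M lowers both free-energy barriers by 1.9 kcal/mol at 298.15 K (RT ln 24.46): in each reaction two molecules become one saddle point. The low modes' treatment after Grimme moves the first reaction's barrier by 0.0 and the second's by +0.1 kcal/mol in the last step, apart from the standard state.

Now lay the two drawings next to each other and test what they really share. In each of them two bonds form and one breaks, and a carbon-oxygen bond changes its order: in the first reaction a double bond ends single, in the second reaction a triple bond ends double. In each of them the carbon of that bond ends with new neighbours. The neighbours are another matter. In the first reaction the bond that breaks joins two hydrogen atoms, and the new bonds run from those hydrogen atoms to a carbon and to an oxygen; the order of the heavy atoms along the chain stays as drawn. In the second reaction the bond that breaks joins a carbon and a nitrogen, both new bonds run to the carbon of carbon monoxide, and the chain ends with a new member. Much else differs in the drawings, from the groups along the chains to the formal charges on carbon monoxide. Read from the bonds to hydrogen, one or more of the bonds that form or break in the first reaction end at a hydrogen atom, in the second reaction none does; both start from two molecules and end as one; the two are paired because their electronic barriers lie within 5.0 kcal/mol, their heavy atoms within three, they share no molecule and are not of one class. The first reaction's barrier is the higher by 1.3 kcal/mol in electronic energy and the lower by 1.2 kcal/mol in free energy (low modes after Grimme, 1 M): the two have changed places. Step by step, the first reaction's barrier less the second's changes by +1.3 with zero-point energy, by -0.4 on the way to enthalpy, by -3.3 on the way to free energy and by -0.1 kcal/mol in the last step; a plus raises the first reaction's barrier against the second's. Of the four steps the step to free energy moves the gap most; that step leads in 42 of every 100 pairs of this kind (a hydrogen at the changing bonds in one reaction alone; both from two molecules to one) chosen as this one is, computed alike, in which one step leads at all; the parts of the step to free energy and of zero-point energy have opposite signs. Going from enthalpy to free energy (harmonic, 1 atm) moves the second reaction's barrier by +11.1 and the first reaction's by +7.8 kcal/mol: the second reaction's step is the higher by 3.3 kcal/mol. Of the first reaction's step of +7.8 kcal/mol from enthalpy to free energy (harmonic, 1 atm), translation gives +8.4, rotation +0.8, the vibrations -1.4 kcal/mol. The second reaction's step from enthalpy to free energy (harmonic, 1 atm), +11.1 kcal/mol, by its parts: +10.5 from translation, +2.8 from rotation, -2.2 kcal/mol from vibrations. From the motion of whole molecules (translation and rotation) come 4.1 kcal/mol between the two steps, and 0.8 kcal/mol of that is taken back by the vibrations; in 82 of 100 pairs of this kind in which this step leads the larger of the two differences comes from the motion of whole molecules. In 67 of 100 pairs of this kind the zero-point step is the lower where a hydrogen is among the atoms whose bonds form or break; in this pair it is the other way round; here every pair of the kind is counted, whichever step leads, and only the two zero-point steps are compared.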